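Seven atoms are named in the first reaction, `[CH4:3].O[C:7](=[C:10]=[NH:2])[C-:15]=[NH2+:12]>>[H]/[N:2]=[CH:10]/[C:7](O)=[C:15](/[NH2:12])[CH3:3]`. C3 is the carbon of methane and H3 is one of its four hydrogens, the one that moves; the three others stay on C3 and come out in the methyl group of the product. The remaining five named atoms make up a chain of heavy atoms in the molecule opposite methane, read from N2 through C10, C7 and C15 to N12. N2 is a nitrogen with one hydrogen, double-bonded to C10. C10 has no hydrogen of its own and carries double bonds on both sides, to N2 and to C7. C7 bears the hydroxyl group, whose oxygen is the one unlabelled heavy atom of the molecule, and is joined to C15 by a single bond. C15 has no hydrogen and carries a formal negative charge. N12 bears two hydrogens and a formal positive charge, and it is double-bonded to C15.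

The second reaction, `[H]/[N:9]=[CH:8]\C.N/[CH:6]=[CH:11]/O>>C[CH:8]1[NH:9][CH:6](N)[CH:11]1O`, has four named atoms, all of them heavy. N9 and C8 are the ends of the imine double bond: N9 bears one hydrogen, and C8 bears one hydrogen and a methyl group. C6 and C11 are the carbons of an alkene, each with one hydrogen; C6 bears an amino group and C11 a hydroxyl group.

Methane is where the changes of the first reaction start. C3-H3 breaks, and H3 arrives on C10, where C10-H3 forms. C3-C15 forms in the same step, which places the methyl group on C15. Along the chain the drawn pattern of bonds moves: C15-N12 drops to a single bond, C7-C15 rises to a double bond, and C7-C10 drops to a single bond. N2 stays double-bonded to C10 in the drawing, now with H3 on that carbon. The product is an open chain with no formal charges. It holds an imine at one end, an amino group at the other on N12, and a carbon-carbon double bond between C7 and C15, with the hydroxyl group on one of these carbons and the amino and methyl groups on the other. Its transition state, in the calculation, has five of the seven named atoms in a ring, with a bond that changes lying outside that ring.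

The second reaction joins its molecules at both ends of each double bond. C8-C11 forms, linking the imine carbon to the carbon that bears the hydroxyl group. N9-C6 forms, linking the imine nitrogen to the carbon that bears the amino group, and closes the ring. C11-C6 drops to a single bond, and C8-N9 drops to a single bond. Every hydrogen in the drawing stays on its atom. The product is a saturated four-membered ring of C8, N9, C6 and C11, with the methyl group on C8, the amino group on C6, the hydroxyl group on C11 and one hydrogen on N9. At the transition state the reacting atoms form a ring of four atoms.

The drawings fix which atoms are joined at each end of a reaction; the sequence of the bond changes along the path is a separate matter, and they leave it open. Read side by side, they share some features. Each reaction makes a new carbon-carbon bond, and in each the count of bonds that form is two. The companion of that carbon-carbon bond is a carbon-hydrogen bond in the first reaction and a carbon-nitrogen bond in the second. The first reaction breaks a bond to carbon; in the second, every pair of joined atoms stays joined. The first ends in an open chain holding two double bonds, the second in a ring holding none. Formal charges appear in the drawing of the first reaction alone. A methyl group stands in each product: in the first reaction it comes from methane, and in the second it is there from the start. Each hydroxyl group stays on its carbon.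

With the bonds to hydrogen picked out in each drawing, in the first reaction a hydrogen is among the atoms whose bonds form or break, in the second reaction none is; both start from two molecules and end as one; the two are paired because their electronic barriers lie within 5.0 kcal/mol, their heavy atoms within three, they share no molecule and are not of one class.

The level is ωB97M-V/def2-TZVP on geometries from B3LYP-D3(BJ)/def2-SVP in the gas phase throughout; each barrier is counted from the separated molecules. Zero-point and thermal terms come from a frequency calculation at B3LYP-D3(BJ)/def2-SVP, at 298.15 K.

The barrier of the first reaction, kind by kind, in kcal/mol: 51.6 (electronic energy), 51.2 (with zero-point energy), 50.1 (enthalpy), 60.6 (free energy, harmonic, 1 atm), 58.8 (free energy, low modes after Grimme, 1 M). From electronic energy to free energy, the second reaction's barrier in kcal/mol reads 52.4 (electronic energy), 53.2 (zero-point energy added), 52.3 (enthalpy), 65.6 (free energy, harmonic, 1 atm), 63.9 (free energy, low modes after Grimme, 1 M).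

From 1 atm to 1 M both free-energy barriers fall by 1.9 kcal/mol at 298.15 K (RT ln 24.46): in each reaction two molecules become one saddle point. Apart from the standard state, the last step moves the first reaction's barrier by about 0.0 and the second's by about +0.2 kcal/mol: the low modes' treatment after Grimme.

The two barriers, within 1.0 kcal/mol of each other in electronic energy, lie 5.1 kcal/mol apart in free energy (low modes after Grimme, 1 M), the second reaction's the higher. Zero-point energy changes the first reaction's barrier less the second's by -1.2, the step to enthalpy by -0.2, the step to free energy by -2.8 and the last step by -0.1 kcal/mol: -4.3 kcal/mol in all, from -0.8 kcal/mol in electronic energy to -5.1 kcal/mol in free energy (low modes after Grimme, 1 M); a plus raises the first reaction's barrier against the second's. The largest of the four parts is that of the step to free energy; that step leads in 42 of every 100 pairs of this kind (a hydrogen at the changing bonds in one reaction alone; both from two molecules to one) chosen as this one is, computed alike, in which one step leads at all. From enthalpy to free energy (harmonic, 1 atm) the second reaction's barrier shifts by +13.3 and the first reaction's by +10.5 kcal/mol; 2.8 kcal/mol lies between the two steps, and the higher one is the second reaction's. The first reaction: translation +10.0, rotation +2.6, vibrations -2.1 kcal/mol: together the step of +10.5 kcal/mol from enthalpy to free energy (harmonic, 1 atm). The second reaction's step from enthalpy to free energy (harmonic, 1 atm), +13.3 kcal/mol, by its parts: +10.6 from translation, +5.3 from rotation, -2.6 kcal/mol from vibrations. The gap between the two steps comes from the motion of whole molecules (translation and rotation), 3.3 kcal/mol; 0.5 kcal/mol of it is taken back by the vibrations; in 82 of 100 pairs of this kind in which this step leads the larger of the two differences comes from the motion of whole molecules. In this pair, as in 67 of 100 of its kind, the lower zero-point step is that of the reaction with a hydrogen among the atoms whose bonds form or break; here every pair of the kind is counted, whichever step leads, and only the two zero-point steps are compared.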